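Tell me this: at the transition state of today's step, how is the moving hydrogen shared between its two oxygens? Here is the reaction as drawn, with the reacting atoms labelled: `C=C(C[C@@H](C(=O)O)[OH:4])C(=O)O.CC(C)[C:5](=O)[n+:3]1ccc(N2CCCC2)cc1.CC(=O)[O-:8]>>C=C(C[C@@H](C(=O)O)[O:4][C:5](=O)C(C)C)C(=O)O.CC(=O)[OH:8].c1c[n:3]ccc1N1CCCC1`. The change drawn is an acyl transfer from an acyl pyridinium ion to an alcohol, with a carboxylate taking the proton.

Begin with the drawing. What do you see on the substrate? O4 carries H4, and the carbon bearing O4 also bears a carboxylic acid group. Through a methylene carbon, that carbon is linked to a carbon with a methylene end and a second carboxylic acid group. Now the isobutyryl pyrrolidinopyridinium: what holds C5? C5 is a carbonyl carbon bonded to an isopropyl group and to N3, the ring nitrogen with the formal positive charge. A pyrrolidine ring stands on the ring carbon opposite N3. And the acetate? O8 carries the formal negative charge.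

Which bonds change? O4-C5 forms and H4-O8 forms, while C5-N3 breaks and O4-H4 breaks. How long are these bonds at the saddle point, and how high does the barrier lie?

Take the reactant as your reference. The computation shows a C5-N3 separation of 1.48 Å at the path's start and an O4-H4 distance of 1.01 Å in the path's first minimum. And at the transition state? The optimised structure has O4-C5 measuring 2.10 Å and H4-O8 at 1.13 Å and C5-N3 at 1.51 Å and O4-H4 at 1.30 Å in the transition structure.

For the next question, the bond orders are Wiberg's, by GFN2-xTB. How far has each bond at C5 changed? The transition state carries a bond order of 0.23 for O4-C5 at the saddle point and a bond order of 0.85 for C5-N3. Return now to H4, the atom you were asked about. The computed structure gives it a bond order of 0.29 for O4-H4 and a bond order of 0.53 for H4-O8.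

What does all this cost? On energy, barriers are counted from the minimum at the start of the path, as gas-phase electronic energy; at the reactant end the molecules form one complex. OrbMol v2 (a neural network potential) provided the geometries and energies. The potential approximates ωB97M-V/def2-TZVPD. A small network taught on like steps at the potential's target DFT level adjusted the electronic energies and left the geometries unchanged. The step has a barrier of 4.2 kcal/mol. And where does the step finish? The calculation reports a reaction energy of -14.6 kcal/mol from start to end of the path, the products staying together as one complex. A single conformer and arrangement of the partners was followed, and a lower one is not ruled out. Zero-point energy is not part of the electronic energies, and a hydrogen moves in this step. The path ends with the pyridine off the carbon, and a shallow adduct in between cannot be ruled out at the reference level.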